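Notes to self on a fork with two ways through. Begin with what is drawn: `CC[C:2]#[N+:8][O-:9]` and `C[C:3](Cl)=[CH2:4]`. In the nitrile oxide the reacting chain runs C2, N8, O9. C2 carries the ethyl group and is triple-bonded to N8, N8 has the formal plus charge, and O9 sits at the end of the chain with the formal minus charge. In the alkene the double bond is C3-C4. C3 carries the methyl group and the chlorine, and C4 carries hydrogens alone. The two ends of the chain differ, and the two ends of the double bond differ. C2 and O9 each have to bond to one of C3 and C4, and there are two ways of pairing them.

One is the substituted carbon at oxygen path, `CC[C:2]#[N+:8][O-:9].C[C:3](Cl)=[CH2:4]>>CC[C:2]1=[N:8][O:9][C@@:3](C)(Cl)[CH2:4]1`. Here C2-C4 forms and O9-C3 forms, giving `CC[C:2]1=[N:8][O:9][C@@:3](C)(Cl)[CH2:4]1`. In this ring C3 is bonded to O9, C4, the methyl group and the chlorine, and C4 lies between C2 and C3. The other is the substituted carbon at carbon path, `CC[C:2]#[N+:8][O-:9].C[C:3](Cl)=[CH2:4]>>CC[C:2]1=[N:8][O:9][CH2:4][C@@:3]1(C)Cl`. Here C2-C3 forms and O9-C4 forms, giving `CC[C:2]1=[N:8][O:9][CH2:4][C@@:3]1(C)Cl`. In this ring C3 is bonded to C2, C4, the methyl group and the chlorine, and C4 lies between O9 and C3. Both drawn products have a five-membered ring holding C2, N8, O9, C3 and C4. In both, C3-C4 drops to a single bond and C2-N8 drops to a double bond. Two bonds form on each path, and only the pairing differs.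

What is open? How far have the new bonds come at each transition state? How high is each barrier? Which path has the lower one, and by how much? What sets the two transition states apart?

On each path the reacting atoms form a ring of five atoms at the transition state. For the progress of the new bonds, bond orders are Wiberg bond orders in the IAO basis, at B3LYP-D3(BJ)/def2-SVP.

Take the substituted carbon at oxygen path. C2-C4 has covered 31% of the way to its product bond order at the transition state of the substituted carbon at oxygen path, and O9-C3 has covered 19% of the way to its product bond order. Averaging the pair, the two forming bonds have made 25% of their change in bond order on average.

Now the other pairing, with its own two new bonds. C2-C3 has covered 32% of the way to its product bond order at the transition state of the substituted carbon at carbon path, and O9-C4 has covered 29% of the way to its product bond order. For this pair, the two forming bonds have made 30% of their change in bond order on average.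

Next, the heights. Both paths start from the same two molecules. What follows is electronic energy at ωB97M-V/def2-TZVP on geometries from B3LYP-D3(BJ)/def2-SVP in the gas phase, with each barrier counted from the separated molecules, wherever nothing else is named. Setting the two paths side by side, from the substituted carbon at carbon path to the substituted carbon at oxygen path the barrier in electronic energy above the separated molecules at ωB97M-V/def2-TZVP//B3LYP-D3(BJ)/def2-SVP in the gas phase goes down by 2.6 kcal/mol, from 17.6 kcal/mol to 15.0 kcal/mol. With both barriers in hand, the substituted carbon at oxygen path is favoured over the substituted carbon at carbon path, of the paths computed.

Now the transition states themselves. How evenly do the two new bonds grow at each one? The synchronicity at the transition state of the substituted carbon at oxygen path, 0.75, is smaller than that at the transition state of the substituted carbon at carbon path, 0.95. And where on the way to the products do the two saddle points lie? In the calculation, the transition state is early in both paths.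

The two rings differ in where the carbon with the methyl group and the chlorine ends up, bonded to O9 or to C2. How do the two drawn products stand against the separated molecules? The reaction energy in electronic energy between the separate, relaxed molecules of the two sides at ωB97M-V/def2-TZVP//B3LYP-D3(BJ)/def2-SVP in the gas phase on the substituted carbon at carbon path, -46.9 kcal/mol, is higher than that on the substituted carbon at oxygen path, -53.0 kcal/mol.

One further pair of barriers belongs in these notes, from the method that made the geometries: the barrier in electronic energy above the separated molecules at B3LYP-D3(BJ)/def2-SVP in the gas phase on the substituted carbon at carbon path, 12.7 kcal/mol, is higher than that on the substituted carbon at oxygen path, 10.3 kcal/mol.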